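Question: which bonds does the step `Fc1ccc([C:3]#[N+:4][CH2-:7])cc1.Fc1ccc([C:2]#[CH:1])cc1>>Fc1ccc([C:3]2=[N:4][CH2:7][CH:1]=[C:2]2c2ccc(F)cc2)cc1` change between its labelled atoms, and where does the shift of its barrier stand within its class?

As drawn, from left to right, this step is a 1,3-dipolar cycloaddition of a nitrile ylide to an alkyne.

Two bonds have to be made, C3-C2 and C7-C1, and none has to be broken. The nitrile ylide `[CH2-:7][N+:4]#[C:3]c1ccc(F)cc1` has a para-fluorophenyl ring on C3. That carbon is triply bonded to N4, which bears the positive formal charge, and N4 is joined to C7, a methylene carbon bearing the negative formal charge. The alkyne `[CH:1]#[C:2]c1ccc(F)cc1` has its triple bond between C2, which carries a second para-fluorophenyl ring, and C1, which carries a hydrogen. The new bond C3-C2 links the two carbons that bear the aryl rings, while the new bond C7-C1 links the methylene carbon to the hydrogen-bearing end of the alkyne. In the product `Fc1ccc([C:2]2=[CH:1][CH2:7][N:4]=[C:3]2c2ccc(F)cc2)cc1` these two bonds close a five-membered ring made up of C3, N4, C7, C1 and C2. C2-C1 is a double bond in that ring, and the carbon-nitrogen triple bond of the ylide appears there as a double bond as well. These two double bonds stand on either side of C3-C2. C7 is the one ring atom with two hydrogens, and it lies between N4 and C1. The product carries no formal charges.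

The barriers told here are electronic energies, all at B3LYP-D3(BJ)/def2-SVP; the geometries are those optimised in the gas phase, and a solvent model enters by single-point energies on them; each barrier stands above the separated molecules. From the gas phase to a conductor-like polarizable continuum model of acetonitrile this step's barrier goes from 3.3 kcal/mol to 5.3 kcal/mol: a change of +2.0 kcal/mol. Looking at all 305 counted steps of this class, the median shift of the barrier is +1.8 kcal/mol; eight of ten lie between +1.1 kcal/mol and +2.6 kcal/mol; this step, itself counted, lies within that span. For a further step that belongs to this class, add 1.8 kcal/mol to its barrier in the gas phase to estimate the one in the conductor-like model of acetonitrile; the margin that goes with the estimate is 0.8 kcal/mol, the span's greatest distance from the median; the margin tells how well the one medium's barrier can stand in for the other's, nothing on the continuum model's accuracy. Taking this step as the case, 3.3 kcal/mol plus 1.8 kcal/mol is 5.1 kcal/mol; the barrier computed in the conductor-like model of acetonitrile is 5.3 kcal/mol, so that 0.2 kcal/mol lies between the two, inside the margin; with nothing added the gap would be 2.0 kcal/mol.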